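In `C/[N+:9]([O-:3])=[CH:2]/c1ccc(F)cc1.C/[CH:8]=[CH:4]/C=O>>C[N:9]1[O:3][C@H:4](C=O)[C@@H:8](C)[C@H:2]1c1ccc(F)cc1`, C2-C8 forms and O3-C4 forms, while C2-N9 drops to a single bond and C8-C4 drops to a single bond. As drawn, from left to right, this step is a 1,3-dipolar cycloaddition of a nitrone to an alkene. One molecule is the nitrone: N9 carries the formal positive charge and a methyl group, and it is joined by a double bond to C2 and by a single bond to O3, which carries the formal negative charge. C2 bears one hydrogen and a phenyl ring with a fluorine para to C2. The other molecule is an aldehyde whose alkene unit is C8 and C4: C8 bears a methyl group and one hydrogen, and C4 bears the formyl group and one hydrogen. As drawn, the formyl group ends up on the ring carbon attached to O3, and the methyl group on the ring carbon attached to C2. The product is a neutral isoxazolidine, a five-membered ring running N9, O3, C4, C8, C2, with stereocentres at C2, C8 and C4. At the saddle point the reacting atoms form a ring of five atoms. This transition state is endo, the reference group being the formyl group, and s-cis, the oxygen of that group lying on the same side of its bond to C4 as the double bond C8-C4. The zero of every barrier is the separated molecules; the barriers told here are electronic energies, all at B3LYP-D3(BJ)/def2-SVP; nothing was optimised in a solvent model: the gas-phase geometries are kept, and the energy in such a model is computed on them as they are. From the gas phase to a conductor-like polarizable continuum model of acetonitrile this step's barrier goes from 9.1 kcal/mol to 13.2 kcal/mol: a change of +4.1 kcal/mol. Looking at all 489 counted steps of this class, the barrier shifts by a median of +3.0 kcal/mol, in eight of ten steps by +1.6 kcal/mol to +4.4 kcal/mol; this step is one of the counted; it lies within that span. If a further step of this class is in question, add 3.0 kcal/mol to the value in the gas phase, and the result estimates that step's barrier in the conductor-like model of acetonitrile, the margin being 1.4 kcal/mol (so far does the span reach from its median); the margin takes up the spread of the shift: how near a continuum model comes to a real solvent is another matter. Taking this step as the case, 9.1 kcal/mol plus 3.0 kcal/mol is 12.1 kcal/mol; the barrier computed in the conductor-like model of acetonitrile is 13.2 kcal/mol; the two lie 1.1 kcal/mol apart, inside the margin; the barrier in the gas phase, left as it is, lies 4.1 kcal/mol from the value computed in the conductor-like model of acetonitrile.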